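Start with the groups on and next to the ring carbons in the drawing: `O=[C:5]1[CH2:8]/[C:7](=C\Cc2ccccc2)[O:6]1>>O=[C:5]=[O:6].C(Cc1ccccc1)=[C:7]=[CH2:8]`. The step drawn here, read from left to right, is a loss of carbon dioxide from a 4-alkylidene beta-lactone to an allene.

The left side is one molecule with a four-membered ring. C5 is the carbonyl carbon of the lactone, joined through the ring oxygen O6 to C7 and directly to C8. C8 is a methylene group with two hydrogens, and it also bonds to C7. C7 carries the alkylidene part: a double bond out of the ring to a carbon with one hydrogen and a benzyl group, which is a methylene attached to a phenyl ring.

The right side is two molecules. One is carbon dioxide, made of C5, its carbonyl oxygen and O6. The other is the allene, a chain of three carbons joined by two double bonds, with C8 as the terminal methylene, C7 in the centre and the benzyl-bearing carbon at the other end.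

On the way across, C8-C5 breaks and O6-C7 breaks. These two bonds lie opposite each other in the ring. No pair of atoms that stands apart on the left is bonded on the right. In the same step, C8-C7 rises to a double bond, and C5-O6 rises to a double bond.

Energies, geometries and harmonic frequencies alike come from B3LYP-D3(BJ)/def2-SVP, gas phase; throughout this class one molecule becomes two; the two reaction energies told here are taken between the separate, relaxed molecules of the two sides, as the product side's energy less the reactant side's; 298.15 K, every species an ideal gas at 1 atm. The electronic reaction energy of this step, 0.9 kcal/mol, becomes -13.1 kcal/mol in free energy: the correction amounts to -14.0 kcal/mol. -11.8 kcal/mol is the entropy term by itself: splitting one molecule into two trades vibration for translation and rotation; beside the entropy term stands -2.2 kcal/mol of zero-point energy and thermal enthalpy. Class aside, over 8,144 computed steps in which one molecule becomes two, none larger than 24 non-hydrogen atoms, around a median of -15.1 kcal/mol, four in five of the corrections lie from -17.1 kcal/mol to -13.3 kcal/mol; where no class is known, take 15.1 kcal/mol off the electronic reaction energy and keep a margin of 2.0 kcal/mol. That margin comes from the steps counted, most of which lose a small molecule, and does not hold for every class: many steps that split a molecule take off about 18 kcal/mol. -14.1 kcal/mol is the median correction of 60 counted steps of this one class; four in five of them lie from -14.3 kcal/mol to -13.6 kcal/mol; this step's own correction lies inside that range. For a further step of the class: take 14.1 kcal/mol off its electronic reaction energy to obtain the one in free energy; margin 0.5 kcal/mol, as far as that range reaches from the median; it is the correction's spread that the margin measures: how accurate the reaction energy is at this level is another matter. Worked on this step, the rule by the count of molecules gives -14.2 kcal/mol; computed: -13.1 kcal/mol; 1.1 kcal/mol apart, inside the count's margin of 2.0 kcal/mol. With the class's median instead, 0.9 kcal/mol less 14.1 kcal/mol makes -13.2 kcal/mol, 0.1 kcal/mol away from the computed -13.1 kcal/mol, inside the class's margin of 0.5 kcal/mol; here the class's rule comes nearer.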